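How high is the barrier for this step? I turn to the drawing.

`[Au+:1]<-1(<-[C:5](#[C:2]1C)c1ccc(cc1[NH2:3])Nc1sc(cn1)C(=O)c1c(cccc1)Cl)<-[P:4](C)(C)C>>[Au:1](<-[P:4](C)(C)C)[C:5]1c2ccc(Nc3sc(cn3)C(=O)c3ccccc3Cl)cc2[NH2+:3][C:2]=1C`

Au1 holds the alkyne carbons C5 and C2 side-on. The ligands on Au1 at the start include trimethylphosphine. C2 carries a methyl group. C5 carries an aryl ring. N3 is an amine nitrogen on that ring, on the carbon next to the one bearing C5. The same ring carries a secondary amine, and that amine leads to a thiazole ring with a chlorophenyl ketone. As the drawing has it, C2-N3 forms while Au1-C2 breaks. The step is the closure of a five-membered ring by a neighbouring heteroatom on a gold-bound alkyne. The whole is a cation with one charge, taken without a counterion. The origin of both geometries and energies is OrbMol v2, a neural network potential. I turn to the forecast.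

The forecaster saw the structures, the type of step, the method and a remark on the start, and no number. The forecaster took the phosphine to make the gold a moderately strong activator, and read the para amine as pushing density through the ring toward C5, which left positive character at C5 and the gold slipped toward C2. The forecaster reasoned that the step needed the reverse, attack at C2 with gold sliding onto C5, against that polarisation and past the methyl group. The forecaster gave N3 little help from the donor amine, which sat meta to it, and saw the tight ring bending the alkyne awkwardly, and settled on a moderate barrier, above that of a flexible exo closure. The product had a strong new carbon-nitrogen bond and a vinyl gold bond, but the charge sat on a nitrogen-protonated ammonium with nothing around to carry it, and the forecaster called the step mildly uphill. The forecaster judged that an uphill step implied a fairly late saddle point, with C2-N3 well shortened but no full bond yet, and Au1-C2 stretched as gold settled onto C5.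

Now the calculation. OrbMol v2 was fitted to ωB97M-V/def2-TZVPD; a small network trained at that level on similar steps corrected its electronic energies. The electronic energies hold no zero-point energy. Gas-phase electronic energy is meant, counted from the first minimum. I find a 15.2 kcal/mol barrier. One initial conformer stands behind the barrier. On the barrier the forecaster offered 16.0 kcal/mol, which is 0.8 kcal/mol too high. Next, the energy of the end. The end lies 5.5 kcal/mol below the start. From there I read a barrier of 20.7 kcal/mol for the way back. For the end minus the start the guess was 5.0 kcal/mol, 10.5 kcal/mol too high. The earlier and later steps of the cycle were left out. I read the frame first. Au1-C5 measures 2.11 Å at the saddle point, against 2.35 Å in the first minimum and 2.07 Å in the second minimum. C5-C2 moves from 1.23 Å through 1.26 Å at the saddle point to 1.33 Å. The angle Au1-C5-C2 reads 105° at the saddle point, against 69° in the first minimum and 126° in the second minimum. The angle P4-Au1-C5 runs from 176° at the transition state to 179° in the second minimum. Now the new ring bond. C2-N3 is 2.32 Å in the transition state and 1.52 Å in the second minimum. On C2-N3 at the transition state the forecaster named 1.95 Å, which is 0.37 Å too short. Then the gold. Au1-C2 is 2.24 Å in the first minimum, 2.72 Å at the saddle point and 3.06 Å in the second minimum. For Au1-C2 at the saddle the guess was 2.75 Å, 0.03 Å too long.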